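In `O=[C:6]1[CH2:3][C:8](c2ccncc2)=[C:4](Cl)[CH2:5][O:9]1>>O=[C:6]=[O:9].Cl[C:4]([C:8](c1ccncc1)=[CH2:3])=[CH2:5]`, C8 carries a pyridine ring and C4 carries a chlorine, and a double bond joins these two carbons. C3 and C5 are methylene carbons: C3 stands next to the carbonyl carbon C6, and C5 next to the ring oxygen O9. The ring of the reactant has six atoms.

What has to change? As drawn, from left to right, this step is a retro-hetero-Diels-Alder loss of carbon dioxide from a 3,6-dihydro-2-pyranone to a diene. C3-C6 and C5-O9 break. C8-C4 drops to a single bond. C3-C8, C4-C5 and O9-C6 each rise to a double bond.

What should this cost? The forecaster reasoned that two sigma bonds must break in one go, and that the diene conjugation would develop only late. It expected the pyridine ring and the chlorine to do little, because they would sit on the inner carbons of the emerging diene. The forecaster thought that O9 would help by pushing electron density toward C6.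

And the balance of the two sides? The forecaster reasoned that carbon dioxide and the conjugated diene would be a gain, but that losing the substituted, aryl-conjugated ring alkene would cost energy. It thought that trading two sigma bonds for two pi bonds should be costly. It expected the two terminal methylene groups to be less stabilised than the internal alkene they would replace. The forecaster concluded that the products should lie above the reactant in electronic energy.

How high is the barrier? Energies are given in electronic energy at ωB97M-V/def2-TZVP//B3LYP-D3(BJ)/def2-SVP in the gas phase, unless something else is named, and a barrier is counted from the reactant at its lowest located minimum. The calculation finds a barrier in electronic energy above the reactant at its lowest located minimum at ωB97M-V/def2-TZVP//B3LYP-D3(BJ)/def2-SVP in the gas phase that comes to 48.7 kcal/mol. The blind forecast of 33.0 kcal/mol for the barrier in electronic energy above the reactant at its lowest located minimum at ωB97M-V/def2-TZVP//B3LYP-D3(BJ)/def2-SVP in the gas phase was 15.7 kcal/mol too low.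

What do the vibrations and thermal terms do to that number? Zero-point energy is the vibrational energy a molecule keeps even in its lowest vibrational state. With it, the step shows a barrier in electronic energy with zero-point energy above the reactant at its lowest located minimum at ωB97M-V/def2-TZVP//B3LYP-D3(BJ)/def2-SVP in the gas phase that comes to 46.0 kcal/mol. As an enthalpy, the climb appears as a barrier in enthalpy above the reactant at its lowest located minimum at ωB97M-V/def2-TZVP//B3LYP-D3(BJ)/def2-SVP in the gas phase that comes to 46.1 kcal/mol. The free energy brings a barrier in free energy (harmonic, 1 atm) above the reactant at its lowest located minimum at ωB97M-V/def2-TZVP//B3LYP-D3(BJ)/def2-SVP in the gas phase that comes to 46.0 kcal/mol. The treatment of the low modes brings a barrier in free energy (low modes after Grimme, 1 atm) above the reactant at its lowest located minimum at ωB97M-V/def2-TZVP//B3LYP-D3(BJ)/def2-SVP in the gas phase that comes to 46.1 kcal/mol. The standard state comes next, with a barrier in free energy (harmonic, 1 M) above the reactant at its lowest located minimum at ωB97M-V/def2-TZVP//B3LYP-D3(BJ)/def2-SVP in the gas phase that comes to 46.0 kcal/mol and a barrier in free energy (low modes after Grimme, 1 M) above the reactant at its lowest located minimum at ωB97M-V/def2-TZVP//B3LYP-D3(BJ)/def2-SVP in the gas phase that comes to 46.1 kcal/mol.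

What do other levels make of the same geometries? With the saddle point and the minima on both sides kept as optimised at B3LYP-D3(BJ)/def2-SVP, the barrier in electronic energy above the reactant at its lowest located minimum in the gas phase comes to 43.5 kcal/mol at B3LYP-D3(BJ)/def2-SVP, 40.3 kcal/mol at B3LYP-D3(BJ)/def2-TZVP, 49.6 kcal/mol at M06-2X/6-311+G(d,p), 46.3 kcal/mol at PBE0-D3(BJ)/def2-TZVP and 48.7 kcal/mol at ωB97M-V/def2-TZVP. Taken one at a time, going from B3LYP-D3(BJ)/def2-SVP to B3LYP-D3(BJ)/def2-TZVP//B3LYP-D3(BJ)/def2-SVP, in electronic energy in the gas phase, lowers the barrier, counted from the reactant at its lowest located minimum, by 3.3 kcal/mol. Next, going from B3LYP-D3(BJ)/def2-SVP to PBE0-D3(BJ)/def2-TZVP//B3LYP-D3(BJ)/def2-SVP, in electronic energy in the gas phase, raises the barrier, counted from the reactant at its lowest located minimum, by 2.8 kcal/mol. Finally, going from B3LYP-D3(BJ)/def2-SVP to M06-2X/6-311+G(d,p)//B3LYP-D3(BJ)/def2-SVP, in electronic energy in the gas phase, raises the barrier, counted from the reactant at its lowest located minimum, by 6.1 kcal/mol.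

Where does the step lead? The path ends with a reaction energy of -2.1 kcal/mol in electronic energy between the minima at the two ends of the path at ωB97M-V/def2-TZVP//B3LYP-D3(BJ)/def2-SVP in the gas phase. The same path has a reaction energy of -1.7 kcal/mol in electronic energy between the minima at the two ends of the path at B3LYP-D3(BJ)/def2-SVP in the gas phase. The two sides show a reaction energy of 1.0 kcal/mol in electronic energy between the separate, relaxed molecules of the two sides at ωB97M-V/def2-TZVP//B3LYP-D3(BJ)/def2-SVP in the gas phase. The blind forecast of 8.0 kcal/mol for the reaction energy in electronic energy between the separate, relaxed molecules of the two sides at ωB97M-V/def2-TZVP//B3LYP-D3(BJ)/def2-SVP in the gas phase was 7.0 kcal/mol too high.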